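`C[N:6]=[N+:9]=[N-:2].Brc1ccc([C:7]#[CH:4])cc1>>C[n:6]1[n:9][n:2][cH:4][c:7]1-c1ccc(Br)cc1`

`CS(=O)(=O)[N:6]=[N+:9]=[N-:2].Brc1ccc([C:7]#[CH:4])cc1>>CS(=O)(=O)[n:6]1[n:9][n:2][cH:4][c:7]1-c1ccc(Br)cc1`

The two reactions shown share their class: either one, taken from left to right as drawn, is a 1,3-dipolar cycloaddition of an azide to an alkyne.

Both members have the same alkyne on the left-hand side: a benzene ring with bromine on one carbon and the alkyne unit on the opposite carbon. C7 is bonded to that ring and triply bonded to C4, which carries a hydrogen. Beside the alkyne, each member has an azide, the open chain N6, N9, N2, drawn with the double bonds N6-N9 and N9-N2, a formal positive charge on N9 and a formal negative charge on N2. The right-hand side of each member is one molecule with a five-membered ring of N6, N9, N2, C4 and C7. This ring has two bonds that the left-hand side lacks: N6-C7 forms and N2-C4 forms. No link between labelled atoms is gone. What is gone is the triple bond between C7 and C4, the drawn double bonds of the chain, and both formal charges; C7-C4, N6-N9 and N9-N2 are ring bonds on the right-hand side. The one group that is changed is the group on N6: a methyl group in the methyl member, and in the methylsulfonyl member a methylsulfonyl group, joined through its sulfur, which bears two oxygens and a methyl group. On the left-hand side this group sits on the chain end N6, and on the right-hand side on the ring atom N6. N6 is an atom whose bonds change, and the group stands directly on it.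

The level B3LYP-D3(BJ)/def2-SVP and electronic energy are common to the four reaction energies; the structures of reactants and products were optimised once, in the gas phase, and both media use them; both reaction energies are defined alike: the difference between the separate, relaxed molecules of the two sides, with the left-hand side subtracted; lower means further towards the negative; at 1.0 kcal/mol or less apart, two reaction energies are too close to call.

In the gas phase the methyl member shows a reaction energy of -73.8 kcal/mol, the methylsulfonyl member one of -66.9 kcal/mol; the difference comes to 6.9 kcal/mol, and the lower value belongs to the methyl member.

In a conductor-like polarizable continuum model of acetonitrile the reaction energy of the methyl member is -76.0 kcal/mol and that of the methylsulfonyl member -65.9 kcal/mol: a difference of 10.1 kcal/mol, and the methyl member lies lower.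

The difference, the methylsulfonyl member's reaction energy less the methyl member's, is what a formal exchange would cost or give: the methylsulfonyl member's reaction forwards together with the methyl member's backwards.

Putting the conductor-like model of acetonitrile in place of the gas phase shifts the methyl member's reaction energy by -2.2 kcal/mol and the methylsulfonyl member's by +1.0 kcal/mol; the difference reads +6.9 kcal/mol in the gas phase and +10.1 kcal/mol in the conductor-like model of acetonitrile and so changes by 3.2 kcal/mol.

From 327 reactions of this class 420 pairs were formed and counted: one reaction energy shifts by 1.2 kcal/mol and a pair's difference by 0.4 kcal/mol (median sizes); in eight pairs out of ten the difference changes by 1.0 kcal/mol at most; for the 264 pairs that can be ranked in the gas phase, the ranking in the conductor-like model of acetonitrile is the same in 215, reversed in 1 and too close to call in 48; this pair was itself counted.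

In the case of one more pair from this class, take the difference in the conductor-like model of acetonitrile to be its value in the gas phase: within 1.0 kcal/mol of that value eight times out of ten; the lower member stays the lower in 215 of 264 pairs that can be ranked; one reaction energy alone shifts by 1.2 kcal/mol in the median, at least double the 0.4 kcal/mol of a difference; agreement between the two settings is counted; the accuracy of the continuum model is a separate matter.

This pair: a change of 3.2 kcal/mol in the difference, outside the 1.0 kcal/mol that covers eight pairs in ten; and the methyl member keeps the lower reaction energy from the gas phase to the conductor-like model of acetonitrile.

How often such an estimate holds was counted on some computed cases of the class; for further cases it may hold less often.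

With the geometries unchanged, a better level, ωB97M-V/def2-TZVP, gives gas-phase reaction energies of -74.2 kcal/mol for the methyl member and -63.4 kcal/mol for the methylsulfonyl member.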